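`C/[C:5](O)=[C:1](\O)[CH:9](C)[CH:2]=O`

Two bonds define this step: C5-C2 forms and C2-C9 breaks. In the reactant `C/[C:5](O)=[C:1](\O)[CH:9](C)[CH:2]=O` the formyl carbon C2 is attached to C9, a carbon that also carries a methyl group and is joined to C1. C1 bears a hydroxyl group and is drawn with a double bond to C5, which carries a hydroxyl and a methyl group of its own. In the product `C[C:5](O)([CH:2]=O)/[C:1](O)=[CH:9]/C` the formyl group stands on C5. The drawn structures then show the remaining adjustments: C5-C1 drops to a single bond, and C1-C9 rises to a double bond. The formyl group thus migrates across a three-carbon unit whose double bond is relocated in the same step. At the saddle point the reacting atoms C2, C9, C1 and C5 form a ring of four atoms.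

The saddle point and the minima on both sides were optimised at B3LYP-D3(BJ)/def2-SVP; each further level enters as a single point on those structures. What remains open is quantitative. How high is the barrier for this migration, and what does each of the other levels give for it? What is the energy balance between the two enols?

A convention is needed here: the level is B3LYP-D3(BJ)/def2-SVP in the gas phase and the energies are given in electronic energy, unless something else is named; a barrier is counted from the minimum at the reactant end of the path. For the barrier, the barrier in electronic energy above the minimum at the reactant end of the path in the gas phase, always with the saddle point and the minima on both sides as optimised at B3LYP-D3(BJ)/def2-SVP, comes to 48.4 kcal/mol at B3LYP-D3(BJ)/def2-SVP, 48.2 kcal/mol at B3LYP/def2-SVP and 47.4 kcal/mol at ωB97M-V/def2-TZVP.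

The reaction energies are treated separately. The geometry's own level yields a 2.7 kcal/mol reaction energy in electronic energy between the minima at the two ends of the path at B3LYP-D3(BJ)/def2-SVP in the gas phase. Leaving out the dispersion term, the calculation finds a 2.5 kcal/mol reaction energy in electronic energy between the minima at the two ends of the path at B3LYP/def2-SVP//B3LYP-D3(BJ)/def2-SVP in the gas phase. The third level returns a 0.4 kcal/mol reaction energy in electronic energy between the minima at the two ends of the path at ωB97M-V/def2-TZVP//B3LYP-D3(BJ)/def2-SVP in the gas phase.

The shifts of the barrier against the geometry's own level can now be stated, in the same sequence of levels. For this saddle point, going from B3LYP-D3(BJ)/def2-SVP to B3LYP/def2-SVP//B3LYP-D3(BJ)/def2-SVP, in electronic energy in the gas phase, moves the barrier, counted from the minimum at the reactant end of the path, by 0.3 kcal/mol, which counts as about the same. In turn, going from B3LYP-D3(BJ)/def2-SVP to ωB97M-V/def2-TZVP//B3LYP-D3(BJ)/def2-SVP, in electronic energy in the gas phase, lowers the barrier, counted from the minimum at the reactant end of the path, by 1.1 kcal/mol.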